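`COC[N:7]=[N+:4]=[N-:6].COC(OC)[C:9]#[CH:3]`

Notes to self on this azide and alkyne pair. Start with what is drawn. N7, the azide nitrogen that carries the substituent, bears a methoxymethyl group. N4 is the central azide nitrogen and N6 the terminal one. On the alkyne, C9 bears a dimethoxymethyl group and C3 bears only its hydrogen. The whole step as drawn: `COC[N:7]=[N+:4]=[N-:6].COC(OC)[C:9]#[CH:3]>>COC[n:7]1[n:4][n:6][c:9](C(OC)OC)[cH:3]1`. As drawn, from left to right, this step is a 1,3-dipolar cycloaddition of an azide to an alkyne. Two new bonds are drawn, N7-C3 and N6-C9. The product has a five-membered ring holding three nitrogens and two carbons.

What should the structures alone suggest? The forecaster reasoned that the dimethoxymethyl group would polarize the triple bond only slightly. The forecaster judged that neither partner was strongly activated. The barrier should then resemble that of a plain alkyl azide with a simple alkyne. The forecaster reasoned that both linear fragments would have to bend before bonding became strongly favourable. The reaction energy should be strongly negative, since two pi bonds would become two sigma bonds. The forecaster reasoned that the product ring would gain stabilization on top of that.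

Now the barrier itself. Unless something else is named, an energy here is an electronic energy at ωB97M-V/def2-TZVP on geometries from B3LYP-D3(BJ)/def2-SVP in the gas phase and a barrier is counted from the separated molecules. The calculation gives an 18.2 kcal/mol barrier at ωB97M-V/def2-TZVP//B3LYP-D3(BJ)/def2-SVP in the gas phase, in electronic energy, above the separated molecules. The blind forecast of 23.0 kcal/mol for the barrier in electronic energy above the separated molecules at ωB97M-V/def2-TZVP//B3LYP-D3(BJ)/def2-SVP in the gas phase came out 4.8 kcal/mol too high.

Next question: where does the count start? The minimum at the reactant end of the path is the complex of the two partners, a second possible zero. Move the zero there and the saddle point carries a 21.9 kcal/mol barrier at ωB97M-V/def2-TZVP//B3LYP-D3(BJ)/def2-SVP in the gas phase, in electronic energy, above the complex of the two partners. The two zeros can also be compared at the level of the geometries. Counted from the complex of the two partners the barrier in electronic energy at B3LYP-D3(BJ)/def2-SVP in the gas phase is 4.9 kcal/mol higher than counted from the separated molecules. The depth of the complex is no sharp number here: in a double-zeta basis close partners borrow each other's basis functions, and that lowers both the complex and the transition state by a few kcal/mol against the separated molecules.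

Now keep the structures fixed and change only the level of theory. Level after level on the same structures (the saddle point and the minima on both sides, from B3LYP-D3(BJ)/def2-SVP), the barrier in electronic energy above the separated molecules in the gas phase reads 12.7 kcal/mol at B3LYP-D3(BJ)/def2-SVP, 17.9 kcal/mol at B3LYP/6-31G(d), 16.7 kcal/mol at B3LYP-D3(BJ)/def2-TZVP, 12.4 kcal/mol at PBE0-D3(BJ)/def2-SVP and 18.2 kcal/mol at ωB97M-V/def2-TZVP. Each level can then be set against the one that supplied the geometries. For the change of basis and dispersion treatment, from B3LYP-D3(BJ)/def2-SVP to B3LYP/6-31G(d)//B3LYP-D3(BJ)/def2-SVP the barrier, counted from the separated molecules, rises by 5.2 kcal/mol; both barriers are in electronic energy in the gas phase. For the change of basis alone, from B3LYP-D3(BJ)/def2-SVP to B3LYP-D3(BJ)/def2-TZVP//B3LYP-D3(BJ)/def2-SVP the barrier, counted from the separated molecules, rises by 4.0 kcal/mol; both barriers are in electronic energy in the gas phase. For the change of functional, from B3LYP-D3(BJ)/def2-SVP to PBE0-D3(BJ)/def2-SVP//B3LYP-D3(BJ)/def2-SVP the barrier, counted from the separated molecules, moves by 0.3 kcal/mol: the two values count as about the same; both barriers are in electronic energy in the gas phase.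

Last, where the step leads. The path shows a -69.8 kcal/mol reaction energy at ωB97M-V/def2-TZVP//B3LYP-D3(BJ)/def2-SVP in the gas phase, in electronic energy, between the minima at the two ends of the path. The geometry level gives a -68.6 kcal/mol reaction energy at B3LYP-D3(BJ)/def2-SVP in the gas phase, in electronic energy, between the minima at the two ends of the path. The two sides show a -76.8 kcal/mol reaction energy at ωB97M-V/def2-TZVP//B3LYP-D3(BJ)/def2-SVP in the gas phase, in electronic energy, between the separate, relaxed molecules of the two sides. The blind forecast of -62.0 kcal/mol for the reaction energy in electronic energy between the separate, relaxed molecules of the two sides at ωB97M-V/def2-TZVP//B3LYP-D3(BJ)/def2-SVP in the gas phase came out 14.8 kcal/mol too high.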